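The ring of atoms in which the bonds change belongs to the saddle point of this reaction: `NC[CH:8]=[O:1].C[C:2](C)([CH3:3])[CH3:4]>>C[C:2](C)=[CH2:3].NC[CH:8]([OH:1])[CH3:4]`.

The steps of one class all share one pattern of changing bonds between the same elements; in this step a carbon-carbon bond forms, a hydrogen-oxygen bond forms, a carbon-carbon bond breaks, a carbon-hydrogen bond breaks, a carbon-carbon single bond becomes a double bond and a carbon-oxygen double bond becomes a single bond; the members are steps that start from two molecules, taken from a public data set and computed anew.

For the class it counts which bonds change and which of them share an atom, nothing else in the molecules; no member has more than 10 non-hydrogen atoms.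

Which molecules meet? One is an aldehyde: C8 carries a hydrogen, a double bond to O1 and a methylene group that bears the amino group. The other is a saturated hydrocarbon whose central carbon, C2, bears four methyl groups. Two of these methyl groups carry labels: C3, with H3 among its three hydrogens, and C4.

Which atoms make up the ring? At the saddle point the reacting atoms form a ring of six atoms: C2, C3, H3, O1, C8 and C4, in that order, with C4 joined back to C2.

Which bonds change in it? Two bonds form, C4-C8 and H3-O1, and two break, C2-C4 and C3-H3. C2-C3 rises to a double bond. C8-O1 drops to a single bond.

What is new in the products? The hydrocarbon has become an alkene, with C3 as its methylene end and two methyl groups on C2. The aldehyde has become an amino alcohol: C8 now bears the new methyl group C4, and O1 is a hydroxyl oxygen that carries the former H3.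

In this class two molecules meet at the saddle point; its barriers here are measured from the separated molecules, at B3LYP-D3(BJ)/def2-SVP, on that level's own geometries and harmonic frequencies, each gas ideal at 1 atm, 298.15 K.

From electronic to Gibbs free energy a barrier adds three changes: zero-point energy, thermal enthalpy, and entropy times minus the temperature.

This step's barrier: 88.4 kcal/mol in electronic energy, 97.3 kcal/mol in free energy; the correction is +8.9 kcal/mol.

By itself the entropy term is +10.9 kcal/mol: two molecules that moved freely are one unit at the saddle point, and that motion is now vibration.

The class is counted over 48 steps: their median correction is +10.3 kcal/mol, and four in five of them fall between +8.5 kcal/mol and +12.5 kcal/mol; the step told here lies inside that range.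

For a further step of the class: its electronic barrier plus 10.3 kcal/mol, margin 2.2 kcal/mol: enough in at least four of five counted steps.

88.4 kcal/mol plus 10.3 kcal/mol makes 98.7 kcal/mol; computed: 97.3 kcal/mol; the gap, 1.4 kcal/mol, lies inside the margin. On the same geometries the more reliable ωB97M-V/def2-TZVP gives this step an electronic barrier of 97.0 kcal/mol.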